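Which groups sit on the reacting atoms? In `COC(=O)c1ccc([C:1]2=[C:8](Cl)[C:3](=O)[C:7](=[O:9])[N:6]2C)cc1>>COC(=O)c1ccc(/[C:1]([C:8](Cl)=[C:3]=O)=[N:6]\C)cc1.[C-:7]#[O+:9]`, N6 bears a methyl group, C8 bears a chlorine atom, and C1 bears a benzene ring with a methyl ester group at its para position. C3 is a ketone carbonyl carbon, and C7, double-bonded to O9, is an amide carbonyl carbon.

As drawn, from left to right, this step is a loss of carbon monoxide from a pyrrole-2,3-dione to an imidoylketene.

What is each molecule? The reactant holds a five-membered ring of one nitrogen and four carbons. In it, C1 and C8 share a double bond, and the carbonyl carbons C3 and C7 are bonded to each other. The product side has two molecules. One is an open chain, with the methyl-bearing N6 at one end and the oxygen of C3 at the other. The second is carbon monoxide, made up of C7 and O9 alone.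

Which bonds are gone, and which are new? N6-C7 breaks and C7-C3 breaks. Both are ring bonds, and both end at C7. The drawing shows no new bond between atoms that were apart in the reactant.

What happens to the bonds that remain between the reacting atoms? N6-C1 rises to a double bond. C3-C8 rises to a double bond, which gives C3 a double bond to each of its two partners. C8-C1 drops to a single bond. C7-O9, a double bond in the reactant, is a triple bond in carbon monoxide, drawn with a negative charge on C7 and a positive charge on O9.

Both levels are run on one set of geometries, from B3LYP-D3(BJ)/def2-SVP; electronic energies in the gas phase are used throughout; each reaction energy is taken between the separate, relaxed molecules of the two sides.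

At B3LYP-D3(BJ)/def2-SVP this step's reaction energy is 46.5 kcal/mol; at B3LYP-D3(BJ)/def2-TZVP it is 38.0 kcal/mol; the shift is -8.5 kcal/mol.

Over 226 counted steps of this class, the median shift is -9.1 kcal/mol, with eight of ten between -9.6 kcal/mol and -8.5 kcal/mol; this step is among those counted and lies at the upper end of that span.

On a further step of the class, the class's rule gives that step's reaction energy at B3LYP-D3(BJ)/def2-TZVP as the one at B3LYP-D3(BJ)/def2-SVP less 9.1 kcal/mol, usually to within 0.6 kcal/mol, that span's farthest reach from its median; the margin tells how well the one level can stand in for the other in this class, not how accurate either is.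

For this step the rule yields 46.5 kcal/mol less 9.1 kcal/mol, that is 37.4 kcal/mol, where B3LYP-D3(BJ)/def2-TZVP gives 38.0 kcal/mol, 0.6 kcal/mol away, inside the margin.

How often such an estimate holds was counted on some computed cases of the class; for further cases it may hold less often.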